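How high is the barrier of the reaction `O=C(C(F)(F)F)[C:10]([CH:1]=[C:3]=[O:6])=[O:9].FC(F)(F)[CH:8]=[O:2]>>O=C(C(F)(F)F)[C:10]1=[CH:1][C:3](=[O:6])[O:2][C@@H:8](C(F)(F)F)[O:9]1`, and how do its bonds change along the path?

The answer starts from the groups on the reacting atoms. C3 is the ketene carbon, double-bonded to O6 and to C1. C1 carries one hydrogen and is joined to C10, and C10 is a carbonyl carbon that holds O9 and bears a trifluoroacetyl group. In the aldehyde, C8 holds O2, one hydrogen and a trifluoromethyl group. Two bonds form: O9-C8 and C3-O2. In the drawn product C10-C1 rises to a double bond. O9-C10 drops to a single bond, C1-C3 drops to a single bond and C8-O2 drops to a single bond. The product as drawn, `O=C1C=C(C(=O)C(F)(F)F)O[C@H](C(F)(F)F)O1`, has a six-membered ring with two oxygens. The step drawn here, read from left to right, is a [4+2] cycloaddition of an alpha-oxoketene with a carbonyl compound to a 1,3-dioxin-4-one.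

From these structures one would expect O2 to reach C3 first, with C3-O2 changing before O9-C8. The ketene carbon C3 should be very electrophilic, and the chain bearing the trifluoroacetyl group should pull further electron density from it. The forecaster reasoned that this group on C10 would reduce the donor strength of O9 and that O9-C8 would lag. The forecaster expected a single stage with one saddle point and no intermediate. The forecaster reasoned that both partners were electron-poor and that this should govern the height of the barrier. The forecaster expected the transition state to be central.

Throughout, barriers are counted from the complex of the two partners; unless something else is named they are given in electronic energy, in the gas phase, at B3LYP-D3(BJ)/def2-SVP. Likewise, charges are IAO charges and bond orders are Wiberg bond orders in the IAO basis.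

The atoms to watch are O9, C8, C3 and O2: at 2% of the stretch of the path in which the bonds change the electronic energy at B3LYP-D3(BJ)/def2-SVP in the gas phase is 4.4 kcal/mol above the complex of the two partners, with O9-C8 at 2.33 Å (bond order 0.09), C3-O2 at 2.47 Å (0.05).

Where does the transition state lie? The transition state comes at 43% of the stretch of the path in which the bonds change. The blind forecast that the transition state would be central does not hold: the two forming bonds have made 22% of their change in bond order at the transition state, on average: by that measure (under 40% early, over 60% late) it is early; where it lies on the way, in per cent of the stretch, is another measure.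

How high is that saddle point? The calculation gives a 9.5 kcal/mol barrier in electronic energy above the complex of the two partners at ωB97M-V/def2-TZVP//B3LYP-D3(BJ)/def2-SVP in the gas phase. The path itself has a 6.3 kcal/mol barrier in electronic energy above the complex of the two partners at B3LYP-D3(BJ)/def2-SVP in the gas phase. The blind forecast of 10.0 kcal/mol for the barrier in electronic energy above the complex of the two partners at B3LYP-D3(BJ)/def2-SVP in the gas phase was 3.7 kcal/mol too high.

Do O9-C8 and C3-O2 change together or one after the other? The blind forecast that C3-O2 would change before O9-C8 along the path does not hold: along the path O9-C8 and C3-O2 change together. In figures, O9-C8 reaches half of its change at 65% of the stretch of the path in which the bonds change, and C3-O2 reaches half of its change at 66% of that stretch.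

Concerning the shape of the whole profile, the blind forecast that the path would run in one stage holds: the path runs in one stage.

Next, for O9-C8 and C3-O2, at 49% of the stretch of the path in which the bonds change the electronic energy at B3LYP-D3(BJ)/def2-SVP in the gas phase is 6.1 kcal/mol above the complex of the two partners, with O9-C8 at 2.01 Å (bond order 0.29), C3-O2 at 1.99 Å (0.27).

At 49% of that stretch the path is not yet at its end: the energy there lies 29.9 kcal/mol above the minimum at the product end of the path. The step as a whole has a reaction energy of -23.8 kcal/mol in electronic energy between the minima at the two ends of the path at B3LYP-D3(BJ)/def2-SVP in the gas phase.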